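Question: which bonds are new and which are gone when the two molecules of `c1ccc([C:4]#[N+:3][CH2-:7])cc1.CO[CH:2]=[CH2:8]>>CO[C@H:2]1[CH2:7][N:3]=[C:4](c2ccccc2)[CH2:8]1` react as drawn?

In `c1ccc([C:4]#[N+:3][CH2-:7])cc1` a phenyl ring sits on C4, which is triply bonded to N3; N3 bears the formal positive charge and is joined to C7, a methylene end with the formal negative charge. In `CO[CH:2]=[CH2:8]`, methyl vinyl ether, a methoxy group and one hydrogen sit on C2, which is double-bonded to C8, a methylene end. As drawn, from left to right, this step is a 1,3-dipolar cycloaddition of a nitrile ylide to an alkene.

The product `CO[C@H:2]1[CH2:7][N:3]=[C:4](c2ccccc2)[CH2:8]1` is a neutral ring of five atoms, four carbons and one nitrogen. Two bonds form: C4-C8 joins the phenyl-bearing carbon of the ylide to the methylene end of the alkene, and C7-C2 joins the methylene end of the ylide to the methoxy-bearing carbon. No bond breaks outright. C8-C2 drops to a single bond. The triple bond between the phenyl-bearing carbon and the nitrogen becomes a double bond. Both formal charges of the ylide are gone. C2 now has four different neighbours, the methoxy oxygen, a hydrogen, C7 and C8, and is drawn as a stereocentre of one configuration.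

Reaction energies are differences between the separate, relaxed molecules of the two sides; the comparison is of electronic energies in the gas phase; one set of geometries, optimised at B3LYP-D3(BJ)/def2-SVP, serves both levels. From B3LYP-D3(BJ)/def2-SVP to B3LYP-D3(BJ)/def2-TZVP this step's reaction energy goes from -67.8 kcal/mol to -63.2 kcal/mol, a shift of +4.6 kcal/mol. Within the class, over 262 counted steps, the median shift is +4.9 kcal/mol, with eight of ten between +4.1 kcal/mol and +5.8 kcal/mol; this step, one of those counted, lies inside that span. With a further step of this class in hand, add 4.9 kcal/mol to its reaction energy at B3LYP-D3(BJ)/def2-SVP to estimate the one at B3LYP-D3(BJ)/def2-TZVP, usually to within 0.9 kcal/mol (how far the span above reaches from its median); that margin is on the change of level alone. Applied to this step, the rule turns -67.8 kcal/mol into -62.9 kcal/mol (plus 4.9 kcal/mol); the calculation at B3LYP-D3(BJ)/def2-TZVP has -63.2 kcal/mol; 0.3 kcal/mol apart, inside the margin.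

How often such an estimate holds was counted on some computed cases of the class; for further cases it may hold less often.

On the same geometries the more reliable ωB97M-V/def2-TZVP gives this step a reaction energy of -74.6 kcal/mol.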